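I take the step as drawn: `c1cccc(CO[C@H]2[C@H]3OC[C@]2(CO)O[C@H]3n2c3c(c(nc(n3)C[CH:6]=[CH2:3])/C=C/C)nc2)c1.c1(F)ccc(cc1)[C:8]#[N+:4][O-:1]>>[C@@H]1(n2c3c(nc2)c(nc(n3)C[C@H:6]2[O:1][N:4]=[C:8]([CH2:3]2)c2ccc(cc2)F)/C=C/C)O[C@]2(CO[C@@H]1[C@@H]2OCc1ccccc1)CO`

The forecaster judged the allyl alkene to be essentially an unactivated monosubstituted olefin. The forecaster reasoned that the methylene spacer should insulate it from the purine. It expected no significant conjugative help there. The forecaster concluded that the barrier should resemble that of a simple alkyl alkene with an aryl nitrile oxide. It reasoned that the linear dipole would have to bend while the alkene pyramidalised. The forecaster pictured the aryl ring in contact with the purine, the benzyl group or the hydroxyl group. It argued that part of that stabilisation would be lost at the ordered transition state, and that this would raise the barrier.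

Now I fix the atoms myself. C3 is the terminal carbon of the allyl arm, and C6 is its neighbour. C8 carries the fluorophenyl ring and is bonded to N4. O1 sits on N4. The drawing shows a cycloaddition of a nitrile oxide to a terminal alkene. In the product, C3-C8 and C6-O1 are new bonds, C3-C6 drops to a single bond, and C8-N4 drops from a triple to a double bond.

The forecaster had the drawings, the bonds that change, the method and the questions, and no number. The forecaster expected an early, asynchronous transition state because the step should be strongly exothermic. It reasoned that C3-C8 should be tighter than C6-O1 in the transition state. The forecaster argued that C8 and the terminal C3 should overlap well. It thought that O1 would approach a more substituted carbon, whereas that bond would be looser at this stage.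

Now I turn to the calculation. A neural network potential named OrbMol v2 provided both energies and geometries. The potential was trained to match ωB97M-V with def2-TZVPD. A small network trained on similar steps at the potential's target DFT level corrected geometries and energies alike. The scale is gas-phase electronic energy, from the two partners' complex.

How high is the climb? The calculation returns a barrier that comes to 20.3 kcal/mol. As for the height, the blind guess of 16.0 kcal/mol for the barrier turned out 4.3 kcal/mol too low. The barrier counts from a single arrangement and conformer of the partners, and a lower one is not ruled out.

I compare the two sides next and note an energy of reaction of -44.1 kcal/mol between the minima at either end.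

Then I look at the transition state bond by bond. The charges and the Wiberg bond orders stem from GFN2-xTB. The two new bonds show C3-C8 with a bond order of 0.26 at the transition state and C6-O1 with a bond order of 0.18. The bonds of the partners show C3-C6 with a bond order of 1.70, C8-N4 with a bond order of 2.06 and N4-O1 with a bond order of 1.39.

I move on to the lengths and take the carbon-carbon bond. The product has a C3-C8 separation of 1.50 Å in the path's last minimum. The saddle point has C3-C8 at 2.19 Å. The forecast of 2.23 Å for C3-C8 lay 0.04 Å too long.

I commit to that and take the carbon-oxygen bond. The product has C6-O1 of length 1.45 Å at the product end of the path. The saddle point has a C6-O1 separation of 2.29 Å. The forecast of 2.42 Å for C6-O1 lay 0.13 Å too long.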